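Here is the step, and you begin with the bonds that have to be made and broken between the labelled atoms: `C[CH:1]=[O:9].CC(N)[C:2]1=N[CH2:4]1>>CC(N)[C:2]1=N[CH2:4][CH:1](C)[O:9]1`. A class here gathers steps in which the same bonds change; in this step a carbon-carbon bond forms, a carbon-oxygen bond forms, a carbon-carbon bond breaks and a carbon-oxygen double bond becomes a single bond; its fellow members are steps that start from two molecules, from a public data set, recomputed here. Membership goes by the changing bonds and by which of them share an atom, not by what else the molecules bear; the largest member has 10 non-hydrogen atoms. Which bonds are they, then? C1-C4 forms, C2-O9 forms, C4-C2 breaks, and C1-O9 drops to a single bond. What carries these atoms? One molecule is acetaldehyde: C1 is its carbonyl carbon, with a methyl group and a hydrogen, and O9 is bonded to C1 alone. The partner is an azirine, a three-membered ring of C2, C4 and one nitrogen. C2 is doubly bonded to that nitrogen and carries a side chain: a carbon with a methyl group, a hydrogen and an amino group. C4 is a methylene carbon, singly bonded to the ring nitrogen. And what do you have on the right? The product holds a new five-membered ring of O9, C1, C4, the nitrogen and C2. C1 now bears O9, C4, its methyl group and its hydrogen, while C2 bears O9, the side chain and its double bond to the nitrogen. The geometries come from B3LYP-D3(BJ)/def2-SVP; the barriers, electronic energies in the gas phase, count from the separated molecules. Between B3LYP/def2-SVP and B3LYP-D3(BJ)/def2-SVP this step's barrier moves by -6.0 kcal/mol: from 52.4 kcal/mol to 46.4 kcal/mol. Of its class 73 steps are computed alike: for them that move has a median of -5.4 kcal/mol, and eight of ten lie between -7.3 kcal/mol and -4.3 kcal/mol: this step lies inside that span. The barrier at B3LYP-D3(BJ)/def2-SVP of a next step computed alike is estimated by its barrier at B3LYP/def2-SVP with the class's median added, give or take 1.9 kcal/mol: it held in eight of ten or more of these steps. If nothing is added, this step's barrier at B3LYP/def2-SVP is 6.0 kcal/mol off the one at B3LYP-D3(BJ)/def2-SVP; adding the median gives 47.0 kcal/mol and leaves 0.6 kcal/mol: within the allowance. The 73 steps counted include this step.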